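Look at your two starting structures, `c1ccc([C:9]#[N+:2][S-:7])cc1` and `Brc1ccc([CH:8]=[CH2:1])cc1`. In the molecule with the phenyl ring, C9 carries that ring and is bonded to N2, and N2 is bonded to the terminal sulfur S7. In the other molecule, a carbon-carbon double bond joins C8, which bears the bromophenyl ring, to the methylene end C1. What can these two do? C9 and S7 each take one alkene carbon, and there are two ways to pair them.

Here is one pairing: `c1ccc([C:9]#[N+:2][S-:7])cc1.Brc1ccc([CH:8]=[CH2:1])cc1>>Brc1ccc([C@@H:8]2[C:9](c3ccccc3)=[N:2][S:7][CH2:1]2)cc1`. C9-C8 forms and S7-C1 forms. This is the substituted carbon at carbon path, named for C8 meeting a carbon atom. Now swap the pairing: `c1ccc([C:9]#[N+:2][S-:7])cc1.Brc1ccc([CH:8]=[CH2:1])cc1>>Brc1ccc([C@H:8]2[S:7][N:2]=[C:9](c3ccccc3)[CH2:1]2)cc1`. Here C9-C1 forms and S7-C8 forms, and this is the substituted carbon at sulfur path. On both paths C8-C1 drops to a single bond and C9-N2 drops to a double bond. Count the atoms of either product and you find a five-membered ring with sulfur and nitrogen side by side.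

So what is open? How far has each new bond come at the transition state? How high is each barrier? And what sets the two transition states apart?

Begin with the bonds, and with one definition: by bond order is meant the Wiberg bond order in the IAO basis, by charge the IAO charge, at B3LYP-D3(BJ)/def2-SVP. Take the pairing that joins C8 to C9: C9-C8 has made 30% of its change in bond order at the transition state of the substituted carbon at carbon path, and S7-C1 has made 37% of its change in bond order. Now the swapped pairing: C9-C1 has made 30% of its change in bond order at the transition state of the substituted carbon at sulfur path, and S7-C8 has made 21% of its change in bond order. Where do these points lie along the way? The transition state is early in both paths.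

For the heights you need a convention: unless the sentence names something else, read every energy as electronic energy at ωB97M-V/def2-TZVP on geometries from B3LYP-D3(BJ)/def2-SVP in the gas phase and every barrier as measured from the separated molecules. How high, then, are the two barriers? From the substituted carbon at carbon path to the substituted carbon at sulfur path the barrier in electronic energy above the separated molecules at ωB97M-V/def2-TZVP//B3LYP-D3(BJ)/def2-SVP in the gas phase goes up by 2.6 kcal/mol, from 5.3 kcal/mol to 7.9 kcal/mol. What does that gap say about the two paths? The substituted carbon at carbon path is favoured over the substituted carbon at sulfur path, of the paths computed.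

What sets the transition states apart? Start with the atoms of the phenyl-bearing molecule. Look at the carbon that carries the phenyl ring: the charge on C9 at the transition state of the substituted carbon at carbon path, 0.12 e, and that at the transition state of the substituted carbon at sulfur path, 0.10 e, are about the same. Then the sulfur: the charge on S7 at the transition state of the substituted carbon at carbon path, 0.06 e, is more positive than that at the transition state of the substituted carbon at sulfur path, 0.03 e. Now the alkene carbons. The calculation places C8 with a charge of -0.17 e at the transition state of the substituted carbon at carbon path and C1 with a charge of -0.28 e. For the swapped pairing it places C8 with a charge of -0.12 e at the transition state of the substituted carbon at sulfur path and C1 with a charge of -0.31 e.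

And the two products? The reaction energy in electronic energy between the separate, relaxed molecules of the two sides at ωB97M-V/def2-TZVP//B3LYP-D3(BJ)/def2-SVP in the gas phase on the substituted carbon at carbon path, -50.9 kcal/mol, and that on the substituted carbon at sulfur path, -50.7 kcal/mol, are about the same. Last, read the two barriers once more at the level of the geometries: the barrier in electronic energy above the separated molecules at B3LYP-D3(BJ)/def2-SVP in the gas phase on the substituted carbon at carbon path, 2.1 kcal/mol, and that on the substituted carbon at sulfur path, 2.7 kcal/mol, are about the same.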